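`Br[C:4]#[N+:1][O-:2].CS(=O)(=O)[C:9]#[N:8]`

Look at the two molecules as drawn, and begin with what sits on the reacting atoms. Take the molecule with the bromine: the bromine sits on C4, C4 is triply bonded to N1, and N1, with a formal plus charge, carries O2, with a formal minus charge. Now the other molecule: C9 carries a methanesulfonyl group and is triply bonded to N8. The step as drawn runs `Br[C:4]#[N+:1][O-:2].CS(=O)(=O)[C:9]#[N:8]>>CS(=O)(=O)[c:9]1[o:2][n:1][c:4](Br)[n:8]1`. As drawn, from left to right, this step is a 1,3-dipolar cycloaddition of a nitrile oxide to a nitrile.

What must happen? C4-N8 forms and O2-C9 forms. The product has a ring of five atoms, with the bromine on C4 and the methanesulfonyl group on C9.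

Where does the calculation stand? The saddle point and the minima on both sides were optimised at B3LYP-D3(BJ)/def2-SVP, and at the saddle point the reacting atoms C4, N1, O2, C9 and N8 form a ring of five atoms. Every other level is a single point on those structures. That leaves you two questions. How high is the barrier at each level? And how far does each number lie from the one at the level of the optimisation?

Energies are given in electronic energy at B3LYP-D3(BJ)/def2-SVP in the gas phase, unless something else is named, and a barrier is counted from the separated molecules. The optimised saddle point has a barrier of 4.5 kcal/mol in electronic energy above the separated molecules at B3LYP-D3(BJ)/def2-SVP in the gas phase. Now keep the structures and change the level. The first single point comes to a barrier of 7.8 kcal/mol in electronic energy above the separated molecules at B3LYP/6-31G(d)//B3LYP-D3(BJ)/def2-SVP in the gas phase. Change the basis set, and you get a barrier of 9.8 kcal/mol in electronic energy above the separated molecules at B3LYP/def2-SVP//B3LYP-D3(BJ)/def2-SVP in the gas phase. Next comes a barrier of 5.1 kcal/mol in electronic energy above the separated molecules at PBE0-D3(BJ)/def2-SVP//B3LYP-D3(BJ)/def2-SVP in the gas phase. The last level in the row brings a barrier of 8.7 kcal/mol in electronic energy above the separated molecules at ωB97M-V/def2-TZVP//B3LYP-D3(BJ)/def2-SVP in the gas phase.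

What about the two ends of the step? Take the reaction energies in the same order. The level of the optimisation has a reaction energy of -62.3 kcal/mol in electronic energy between the separate, relaxed molecules of the two sides at B3LYP-D3(BJ)/def2-SVP in the gas phase. The first single point comes to a reaction energy of -62.2 kcal/mol in electronic energy between the separate, relaxed molecules of the two sides at B3LYP/6-31G(d)//B3LYP-D3(BJ)/def2-SVP in the gas phase. The next one gives a reaction energy of -57.6 kcal/mol in electronic energy between the separate, relaxed molecules of the two sides at B3LYP/def2-SVP//B3LYP-D3(BJ)/def2-SVP in the gas phase. Then you have a reaction energy of -70.1 kcal/mol in electronic energy between the separate, relaxed molecules of the two sides at PBE0-D3(BJ)/def2-SVP//B3LYP-D3(BJ)/def2-SVP in the gas phase. The row closes with a reaction energy of -67.2 kcal/mol in electronic energy between the separate, relaxed molecules of the two sides at ωB97M-V/def2-TZVP//B3LYP-D3(BJ)/def2-SVP in the gas phase.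

Now set the barriers against the level of the optimisation, one at a time. In electronic energy in the gas phase, the change from B3LYP-D3(BJ)/def2-SVP to B3LYP/6-31G(d)//B3LYP-D3(BJ)/def2-SVP raises the barrier, counted from the separated molecules, by 3.3 kcal/mol. What does the dispersion term do? At B3LYP-D3(BJ)/def2-SVP, in electronic energy, the D3(BJ) dispersion term lowers the barrier, counted from the separated molecules, by 5.3 kcal/mol. Turn to the next level: in electronic energy in the gas phase, the change from B3LYP-D3(BJ)/def2-SVP to PBE0-D3(BJ)/def2-SVP//B3LYP-D3(BJ)/def2-SVP moves the barrier, counted from the separated molecules, by 0.6 kcal/mol, which counts as about the same. And for the last level in the row, in electronic energy in the gas phase, the change from B3LYP-D3(BJ)/def2-SVP to ωB97M-V/def2-TZVP//B3LYP-D3(BJ)/def2-SVP raises the barrier, counted from the separated molecules, by 4.2 kcal/mol.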